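`COC(=O)C[C-:6]([CH:7]=[CH2:8])[N+:9](C)=[CH2:1]>>COC(=O)C[C:6]1=[CH:7][CH2:8][CH2:1][N:9]1C`

`C[N+:9]([C-:6](c1ccccc1F)[CH:7]=[CH2:8])=[CH2:1]>>C[N:9]1[C:6](c2ccccc2F)=[CH:7][CH2:8][CH2:1]1`

Each of the two reactions drawn here, read from left to right, is a 1,5-electrocyclisation of a C-vinyl azomethine ylide.

Both reactions start from the same chain of five atoms: C1, N9, C6, C7 and C8. C1 is a methylene end double-bonded to N9, N9 carries a methyl group and a positive formal charge, C6 carries a negative formal charge, and C7 and C8 make up a vinyl group on C6. In the (methoxycarbonyl)methyl member and the 2-fluorophenyl member alike, the two ends of this chain join: C1-C8 forms, and no bond breaks. In the same step, N9-C1 drops to a single bond, C7-C8 drops to a single bond, and C6-C7 rises to a double bond. The one group that is changed sits on C6. The (methoxycarbonyl)methyl member bears there a methylene linked to the carbonyl carbon of a methyl ester; the 2-fluorophenyl member bears a benzene ring bound through one ring carbon, with fluorine on the adjacent ring carbon. C6 is no end of the new bond: it is bonded to N9 and C7, each of which is joined to one end of C1-C8. Each product is a neutral five-membered ring of N9, C1, C8, C7 and C6, with the methyl group on N9, the double bond between C6 and C7, and the varied group on C6.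

Either member's barrier starts from the reactant at its lowest located minimum; all barriers here are electronic energies in the gas phase; a gap is called only where it is larger than 1.0 kcal/mol; the energies at both levels rest on the geometries optimised at B3LYP-D3(BJ)/def2-SVP. At B3LYP-D3(BJ)/def2-SVP the calculation gives 11.4 kcal/mol for the (methoxycarbonyl)methyl member and 12.0 kcal/mol for the 2-fluorophenyl member; with 0.6 kcal/mol between the two, the barriers are too close to call. The (methoxycarbonyl)methyl member's barrier stands at 9.2 kcal/mol and the 2-fluorophenyl member's at 10.6 kcal/mol at ωB97M-V/def2-TZVP; the gap is 1.4 kcal/mol, and the lower barrier is the (methoxycarbonyl)methyl member's. From B3LYP-D3(BJ)/def2-SVP to ωB97M-V/def2-TZVP the (methoxycarbonyl)methyl member's barrier moves by -2.2 kcal/mol and the 2-fluorophenyl member's by -1.4 kcal/mol; with its sign, as the 2-fluorophenyl member's barrier less the (methoxycarbonyl)methyl member's, the gap reads +0.6 kcal/mol and then +1.4 kcal/mol: a move of 0.8 kcal/mol. Over 123 counted pairs, made of 79 reactions of this class, the median size of a barrier's move is 0.8 kcal/mol, that of a gap's move 0.3 kcal/mol; 1.1 kcal/mol or less is the move of eight gaps in ten; where the gap is called at B3LYP-D3(BJ)/def2-SVP, in 61 pairs, the order holds at ωB97M-V/def2-TZVP in 50, turns in none and is too close to call in 11; this pair is among those counted. As for a further pair of this class, take the gap at B3LYP-D3(BJ)/def2-SVP as the estimate of the gap at ωB97M-V/def2-TZVP, usually to within 1.1 kcal/mol; the barriers themselves move at least twice as far: 0.8 kcal/mol in the median against 0.3 kcal/mol; none of these numbers says how accurate either level is. This pair's gap moves by 0.8 kcal/mol, within the allowance of 1.1 kcal/mol; the order of the two is too close to call at B3LYP-D3(BJ)/def2-SVP and called at ωB97M-V/def2-TZVP, with the (methoxycarbonyl)methyl member the lower.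

How often such an estimate holds was counted on some computed cases of the class; for further cases it may hold less often.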